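Consider the step `[Au+:2]<-1(<-[C:5]2N(c3c(cc(cc3C)C)C)CCN2c2c(C)cc(C)cc2C)<-[C:3](#[C:4]1C)c1c([NH2:1])ccc(c1)-c1nnn(-c2ccc(cc2)OC)c1C>>[Au:2](<-[C:5]1N(CCN1c1c(cc(cc1C)C)C)c1c(cc(C)cc1C)C)[C:3]1=[C:4](C)[NH2+:1]c2c1cc(cc2)-c1nnn(c1C)-c1ccc(cc1)OC`: as the drawing has it, C4-N1 forms while Au2-C4 breaks. Behind both geometries and energies stands the neural network potential OrbMol v2. The ligands on Au2 at the start include a dimesityl imidazolidinylidene carbene. The carbene is bonded to gold through C5. Arrows mark ligand atoms that lend electrons to the metal, and arrows from neighbouring carbons stand together for one side-on hold. Here those neighbouring carbons are C3 and C4, the carbons of an alkyne with a methyl group on C4 and an aryl ring on C3. That aryl ring carries the amino nitrogen N1 on the carbon beside the one bonded to C3, and it also bears a triazole with a methyl group and a methoxyphenyl substituent. In the end structure N1 is bonded to C4, and N1, C4, C3 and the aryl carbons between them make up an indole frame with gold on C3, while N1 keeps both its hydrogens. The step is the closure of a five-membered ring by a neighbouring heteroatom on a gold-bound alkyne. The whole holds a single positive charge, and the counterion was left out.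

The drawing leaves the path of the metal open. How far does N1 stand from C4 when the saddle is reached? Does gold stay on both alkyne carbons until then, or has it already moved onto C3 alone? What becomes of the link C3-C4, and does the carbene on gold take part? How much energy does the step take, and where does it end? The three points along the path answer in turn. C4-N1 moves from 2.30 Å at the transition state to 1.52 Å in the product form. Au2-C4 is 2.69 Å at the saddle point, against 2.24 Å in the reactant form and 3.06 Å in the product form. Au2-C3 moves from 2.27 Å through 2.08 Å in the transition state to 2.04 Å. In the reactant form the angle Au2-C3-C4 is 73°, at the transition state 105°, in the product form 129°. C3-C4 is 1.23 Å in the reactant form, 1.26 Å at the saddle and 1.33 Å in the product form. Au2-C5 is 2.03 Å in the reactant form, 2.03 Å at the saddle and 2.04 Å in the product form. The angle C5-Au2-C3 is 174° in the transition state and 173° in the product form.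

The energy profile of the step follows. OrbMol v2 imitates ωB97M-V/def2-TZVPD, and a small network trained at this level on similar steps corrected the electronic energies. Zero-point energy is left out of the electronic energies. Values are gas-phase electronic energy, measured from the starting minimum, except where stated. The path crosses a saddle point 16.0 kcal/mol above the start in electronic energy, with a barrier that comes to 17.2 kcal/mol in free energy (298 K, one atmosphere, low modes treated after Grimme). The barrier comes from a single starting conformer. The end lies 4.4 kcal/mol below the start in electronic energy. Thermal terms were taken from the uncorrected potential. In free energy at 298 K, the end minus the start is 0.6 kcal/mol.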